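`N#Cc1cccc([N:3]2[CH2:6][C:1]2(C#N)C#N)c1`

I start with the drawing. There is a three-membered ring made of N3, C1 and C6. N3 is the ring nitrogen, and it has three neighbours: C1, C6 and a carbon of a benzene ring. That benzene ring carries a cyano group meta to N3. C1 is a ring carbon with two cyano groups on it. C6 is the other ring carbon, a plain methylene with two hydrogens. That makes three cyano groups in all, two of them on a reacting atom. I write the step down: `N#Cc1cccc([N:3]2[CH2:6][C:1]2(C#N)C#N)c1>>N#Cc1cccc([N+:3](=[CH2:6])[C-:1](C#N)C#N)c1`.

As drawn, from left to right, this step is a ring opening of an aziridine to an azomethine ylide.

Now I compare the two sides. On the right the three-membered ring is gone. C1-C6 breaks. No bond forms as drawn. N3-C6 rises to a double bond. The right-hand drawing is an open chain: C6 is a terminal methylene on N3, and N3 stands between C6 and C1. N3 bears a formal positive charge and C1 a formal negative charge. C1 keeps both of its cyano groups, and N3 keeps its benzene ring. The bond I watch on the path is C1-C6.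

I fix the terms now. The level is B3LYP-D3(BJ)/def2-SVP in the gas phase and the energies are given in electronic energy, unless something else is named; a barrier is counted from the minimum at the reactant end of the path. The bond orders are of Wiberg's kind, in the IAO basis.

How long is C1-C6 on the path, and what energy goes with it? 3% into the stretch of the path in which the bonds change, the electronic energy at B3LYP-D3(BJ)/def2-SVP in the gas phase stands at 9.1 kcal/mol above the minimum at the reactant end of the path; C1-C6 is 1.60 Å long (bond order 0.86).

And C1-C6 further along? 49% into that stretch the energy stands at 23.5 kcal/mol; C1-C6 is 1.91 Å long (bond order 0.64).

The point at 49% of that stretch is not the path's end: its energy stands 23.2 kcal/mol above the minimum at the product end of the path. The step carries a 0.3 kcal/mol reaction energy in electronic energy between the minima at the two ends of the path at B3LYP-D3(BJ)/def2-SVP in the gas phase.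

Where does the transition state lie? The transition state comes at 64% of the stretch of the path in which the bonds change. Judged by how far the bond changes have come, the transition state is central.

At what point of the stretch is C1-C6 half changed? C1-C6 is half changed at 58% of the stretch of the path in which the bonds change.

Do the bonds change in a single run or in separate runs? Along the path the bonds change in one stage.

How high is the climb to the transition state? The calculation finds a barrier in electronic energy above the minimum at the reactant end of the path at B3LYP-D3(BJ)/def2-SVP in the gas phase that comes to 25.2 kcal/mol. Right beside it stands a barrier in electronic energy above the minimum at the reactant end of the path at ωB97M-V/def2-TZVP//B3LYP-D3(BJ)/def2-SVP in the gas phase that comes to 33.4 kcal/mol. With the geometries unchanged, a better level, ωB97M-V/def2-TZVP, gives this step a reaction energy of +8.5 kcal/mol.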